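Begin with what the forecaster could see, and what it could not. It had the structures, the bonds that change, the level and the medium, and every number of the calculation stayed hidden from it. You start from the same place, so take the step as drawn: `CC[N+:7](=[CH2:4])[O-:1].COC(=O)OC[C:9]#[CH:6]>>CC[N:7]1[CH2:4][C:9](COC(=O)OC)=[CH:6][O:1]1`. The step drawn here, read from left to right, is a 1,3-dipolar cycloaddition of a nitrone to an alkyne. Partner A is `[CH2:4]=[N+:7]([O-:1])CC`, which bears O1, C4 and N7, and partner B is `[CH:6]#[C:9]COC(=O)OC`, which bears C6 and C9.

What can you read off these drawings? In partner A, N7 carries an ethyl group, a double bond to the methylene carbon C4 and a single bond to O1, with a formal positive charge on N7 and a formal negative charge on O1. In partner B, C6 is the terminal carbon of the triple bond. Its neighbour C9 is the internal carbon, and it carries the methylene group that leads on to the methyl carbonate. Two bonds form, C4-C9 and O1-C6, and a five-membered ring closes through N7, C4, C9, C6 and O1. C4-N7 drops to a single bond. C9-C6 is drawn triple on the left and double on the right.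

How high should the barrier be? The forecaster reasoned that the triple bond of partner B should react sluggishly. It expected the orientation drawn, with C4 meeting the substituted C9, to add some cost. It argued that the free energy should carry the whole price of bringing two molecules together. It guessed a value for the barrier from these three points.

What should the saddle point look like? The forecaster judged that both forming bonds should still be long compared with the final single bonds. It pictured the alkyne only beginning to bend. It concluded that a strongly exergonic step should have an early transition state. The forecaster guessed one length for C4-C9 and one for O1-C6.

Now open the calculation, and take the lengths in turn. The optimised structure has C4-C9 at 2.21 Å at the transition state. The forecast of 2.30 Å for C4-C9 was 0.09 Å too long, which counts as a hit. Move to the oxygen end of the new ring, where the saddle point has O1-C6 at 2.07 Å. The forecast of 2.15 Å for O1-C6 was 0.08 Å too long, which counts as a hit. What do these two bonds reach in the end? The ring of the product has C4-C9 at 1.51 Å at the product end of the path and O1-C6 at 1.35 Å.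

Lengths give you one view of the saddle point, and the next view needs a definition. By bond order is meant the Wiberg bond order in the IAO basis, by charge the IAO charge, at B3LYP-D3(BJ)/def2-SVP. How far have the new bonds come? At the saddle point you find a C4-C9 bond order of 0.33 at the transition state and an O1-C6 bond order of 0.34. C4-C9 stands at 33% of its change in bond order, and O1-C6 stands at 30% of its change in bond order. On average the two forming bonds stand at 31% of their change in bond order. The blind forecast that the transition state would be early holds: the saddle point is early.

And the old bonds? The same structure carries a C4-N7 bond order of 1.41 at the transition state, a C9-C6 bond order of 2.47 and an N7-O1 bond order of 1.23. Now look at the path as a whole. Along the path the bonds change in one stage, and at the transition state, C4-C9 and O1-C6 are about equally far along.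

Which way does charge flow between the partners? Partner A has given up 0.06 e of charge at the transition state, and partner B has taken up 0.06 e of charge at the transition state. Take O1, the atom with the formal negative charge: the calculation has -0.52 e on O1 at the reactant end of the path and -0.42 e on O1 at the transition state. Turn to the frontier orbitals. Partner A brings the HOMO of partner A at -6.1 eV at B3LYP-D3(BJ)/def2-SVP, and partner B brings the LUMO of partner B at 0.3 eV at B3LYP-D3(BJ)/def2-SVP. Across the two possible pairings, the gap from the HOMO of partner A to the LUMO of partner B at B3LYP-D3(BJ)/def2-SVP, 6.4 eV, is smaller than the gap from the HOMO of partner B to the LUMO of partner A at B3LYP-D3(BJ)/def2-SVP, 7.0 eV.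

That leaves the energies. The level is PBE0-D3(BJ)/def2-TZVP//B3LYP-D3(BJ)/def2-SVP in the gas phase, the energies are given in free energy (low modes after Grimme, 1 M) and a barrier is counted from the separated molecules, unless something else is named. What does it cost to distort the two molecules, and what comes back from their contact? The 11.4 kcal/mol of electronic energy to distort partner A, the 10.4 kcal/mol of electronic energy to distort partner B and the electronic interaction energy of -16.1 kcal/mol between them add up to the barrier of 5.7 kcal/mol in electronic energy above the separated molecules at B3LYP-D3(BJ)/def2-SVP in the gas phase. Between the two ends of the step lies a -37.1 kcal/mol reaction energy at PBE0-D3(BJ)/def2-TZVP//B3LYP-D3(BJ)/def2-SVP in the gas phase, in free energy (low modes after Grimme, 1 M), between the separate, relaxed molecules of the two sides. And the barrier itself? The calculation gives a barrier of 22.0 kcal/mol at PBE0-D3(BJ)/def2-TZVP//B3LYP-D3(BJ)/def2-SVP in the gas phase, in free energy (low modes after Grimme, 1 M), above the separated molecules. The blind forecast of 28.0 kcal/mol for the barrier in free energy (low modes after Grimme, 1 M) above the separated molecules at PBE0-D3(BJ)/def2-TZVP//B3LYP-D3(BJ)/def2-SVP in the gas phase was 6.0 kcal/mol too high.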